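`COC(=O)[C:4]1=[C:8](C2CCC2)[N:3](C)[C:1](=[O:9])[C:7]1=[O:6]`

What sits on the reacting atoms? The five-membered ring of the reactant holds N3, C1, C7, C4 and C8. C1 carries O9 as a carbonyl group and is bonded to N3 and to C7, and C7 carries O6 as a second carbonyl group. N3 bears a methyl group, C8 a cyclobutyl group and C4 the ester group. C4 and C8 share the ring double bond.

Which bonds have to change? The reaction as drawn is `COC(=O)[C:4]1=[C:8](C2CCC2)[N:3](C)[C:1](=[O:9])[C:7]1=[O:6]>>COC(=O)[C:4](/[C:8](C1CCC1)=[N:3]/C)=[C:7]=[O:6].[C-:1]#[O+:9]`.

As drawn, from left to right, this step is a loss of carbon monoxide from a pyrrole-2,3-dione to an imidoylketene.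

Two bonds break, N3-C1 and C1-C7, and C1 leaves with O9. In the open chain, N3-C8 rises to a double bond, C4-C8 drops to a single bond and C7-C4 rises to a double bond.

What should this cost? The forecaster reasoned that C1-C7, between two carbonyl carbons, would be weak. It expected repulsion between the adjacent carbonyl groups to ease as the ring opens. The forecaster thought that the lost amide stabilisation would be partly repaid by the new carbon-nitrogen double bond and the triple bond of carbon monoxide. It also expected conjugation in the ketene to help the products.

How high is the saddle point? Barriers are counted from the reactant at its lowest located minimum; unless something else is named they are given in electronic energy, in the gas phase, at ωB97M-V/def2-TZVP//B3LYP-D3(BJ)/def2-SVP. The calculation finds a 43.7 kcal/mol barrier in electronic energy above the reactant at its lowest located minimum at ωB97M-V/def2-TZVP//B3LYP-D3(BJ)/def2-SVP in the gas phase. The blind forecast of 33.0 kcal/mol for the barrier in electronic energy above the reactant at its lowest located minimum at ωB97M-V/def2-TZVP//B3LYP-D3(BJ)/def2-SVP in the gas phase was 10.7 kcal/mol too low.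

What does the barrier become in the other kinds of energy? Zero-point energy comes in first, with a 40.0 kcal/mol barrier in electronic energy with zero-point energy above the reactant at its lowest located minimum at ωB97M-V/def2-TZVP//B3LYP-D3(BJ)/def2-SVP in the gas phase. Enthalpy is next, with a 40.7 kcal/mol barrier in enthalpy above the reactant at its lowest located minimum at ωB97M-V/def2-TZVP//B3LYP-D3(BJ)/def2-SVP in the gas phase. Free energy brings a 39.2 kcal/mol barrier in free energy (harmonic, 1 atm) above the reactant at its lowest located minimum at ωB97M-V/def2-TZVP//B3LYP-D3(BJ)/def2-SVP in the gas phase. The other standard state brings a 39.2 kcal/mol barrier in free energy (harmonic, 1 M) above the reactant at its lowest located minimum at ωB97M-V/def2-TZVP//B3LYP-D3(BJ)/def2-SVP in the gas phase.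

The treatment of low modes after Grimme gives each vibration an entropy between that of a harmonic oscillator and that of a free rotor, the closer to the rotor the softer the vibration, while zero-point energy and enthalpy stay harmonic. With this treatment the calculation has a 39.2 kcal/mol barrier in free energy (low modes after Grimme, 1 atm) above the reactant at its lowest located minimum at ωB97M-V/def2-TZVP//B3LYP-D3(BJ)/def2-SVP in the gas phase. On the other standard state it has a 39.2 kcal/mol barrier in free energy (low modes after Grimme, 1 M) above the reactant at its lowest located minimum at ωB97M-V/def2-TZVP//B3LYP-D3(BJ)/def2-SVP in the gas phase.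

Where does the step lead? The path has a reaction energy of 28.1 kcal/mol in electronic energy between the minima at the two ends of the path at ωB97M-V/def2-TZVP//B3LYP-D3(BJ)/def2-SVP in the gas phase. The calculation adds a reaction energy of 36.8 kcal/mol in electronic energy between the minima at the two ends of the path at B3LYP-D3(BJ)/def2-SVP in the gas phase. The step shows a reaction energy of 29.5 kcal/mol in electronic energy between the separate, relaxed molecules of the two sides at ωB97M-V/def2-TZVP//B3LYP-D3(BJ)/def2-SVP in the gas phase. The blind forecast of 9.0 kcal/mol for the reaction energy in electronic energy between the separate, relaxed molecules of the two sides at ωB97M-V/def2-TZVP//B3LYP-D3(BJ)/def2-SVP in the gas phase was 20.5 kcal/mol too low.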